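What sits on the reacting atoms? The drawing is the only evidence at this stage: `Fc1ccc([N:7]=[N+:4]=[N-:6])cc1.C1CC1[C:1]#[CH:9]>>Fc1ccc(-[n:7]2[n:4][n:6][cH:9][c:1]2C2CC2)cc1`. The step drawn here, read from left to right, is a 1,3-dipolar cycloaddition of an azide to an alkyne. Partner A is `[N-:6]=[N+:4]=[N:7]c1ccc(F)cc1`, which bears N4, N6 and N7, and partner B is `[CH:9]#[C:1]C1CC1`, which bears C1 and C9.

N7 carries the fluorophenyl ring and stands at one end of the azide chain, N6 stands at the other end with no substituent, and N4 is the central nitrogen. C1 carries the cyclopropyl ring, and C9 carries a hydrogen. Two bonds have to form, N7-C1 and N6-C9. In the product the three nitrogens and the two alkyne carbons make up a five-membered ring, with the aryl group and the cyclopropyl group on neighbouring ring atoms.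

What can be expected from the structures alone? The forecaster reasoned that the azide must bend and the alkyne must distort before either new bond is well developed. It concluded that this cost should raise the barrier with no catalyst present. The forecaster expected the cyclopropyl group on C1 to push the N7-C1 contact out, and that contact should add to the barrier. The forecaster judged N6 the azide end most ready to bond and C9 the unhindered alkyne carbon. N6-C9 should therefore be the shorter bond and the further advanced one, while N7-C1 should lag between its two substituted atoms.

How long are the two forming bonds at the saddle point? The optimised structure has N7-C1 at 2.30 Å and N6-C9 at 2.09 Å at the transition state. Taking the distance at C1, the forecast of 2.35 Å for N7-C1 turned out 0.05 Å too long, which counts as a hit. The forecast of 2.15 Å for N6-C9 turned out 0.06 Å too long, which counts as a hit.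

Does a distance alone tell how far a bond has come? A second yardstick is needed. The bond orders are of Wiberg's kind, in the IAO basis and the charges are IAO charges, at B3LYP-D3(BJ)/def2-SVP. N7-C1 has covered 18% of the way to its product bond order at the transition state, and N6-C9 has covered 25% of the way to its product bond order. The blind forecast that N6-C9 would be further along than N7-C1 at the transition state has the numbers leaning in its favour: they put N6-C9 ahead, though not by enough on every measure for a firm call.

What of the bonds in the azide chain and the alkyne? The saddle point carries a bond order of 1.42 for N7-N4 at the transition state, a bond order of 2.10 for N4-N6 and a bond order of 2.50 for C1-C9.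

Where between reactants and product does that place the structure? The two forming bonds have made 22% of their change in bond order on average, and the saddle point is early. The path runs in one stage.

Has charge moved between the molecules by then? Partner B has given up 0.06 e of charge at the transition state, and partner A has taken up 0.06 e of charge at the transition state.

Only now comes the question of cost. Energies are given in electronic energy at ωB97X-D/def2-TZVP//B3LYP-D3(BJ)/def2-SVP in the gas phase and a barrier is counted from the separated molecules, unless something else is named. The barrier in electronic energy above the separated molecules in the gas phase, always with the saddle point and the minima on both sides as optimised at B3LYP-D3(BJ)/def2-SVP, comes to 13.2 kcal/mol at B3LYP-D3(BJ)/def2-SVP, 22.1 kcal/mol at M06-2X/def2-TZVP, 19.2 kcal/mol at ωB97M-V/def2-TZVP, 17.4 kcal/mol at ωB97X-D/def2-SVP and 20.8 kcal/mol at ωB97X-D/def2-TZVP. On the height of the barrier, the blind forecast of 26.5 kcal/mol for the barrier in electronic energy above the separated molecules at ωB97X-D/def2-TZVP//B3LYP-D3(BJ)/def2-SVP in the gas phase turned out 5.7 kcal/mol too high.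

And where does the step end? It closes with a -70.9 kcal/mol reaction energy between the separate, relaxed molecules of the two sides, in electronic energy at ωB97X-D/def2-TZVP//B3LYP-D3(BJ)/def2-SVP in the gas phase.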